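`C[C:8](=[O:7])[C@H:2](C(F)F)[SiH3:6]`

The reacting atoms sit in a short chain: the carbonyl carbon C8 carries a methyl group and the carbonyl oxygen O7, and its neighbour C2 carries a hydrogen, a difluoromethyl group and the silyl group, whose silicon is Si6. The step as drawn is `C[C:8](=[O:7])[C@H:2](C(F)F)[SiH3:6]>>C/[C:8]([O:7][SiH3:6])=[CH:2]\C(F)F`. The step drawn here, read from left to right, is a 1,3-shift of a silyl group from carbon to oxygen.

The left side is a methyl ketone with the silyl group on the carbon next to the carbonyl. The right side is a silyl enol ether. Si6 passes from C2 to O7: on the product side the Si6-O7 bond is new and the Si6-C2 bond is gone. C2-C8 rises to a double bond, and C8-O7 drops to a single bond. C2, a stereocentre on the left, is one end of the carbon-carbon double bond on the right.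

All energies are electronic energies in the gas phase; reaction energies are differences between the reactant and the product, each at its lowest located minimum; the geometries come from B3LYP-D3(BJ)/def2-SVP and stay the same at both levels. The reaction energy of this step is -10.1 kcal/mol at M06-2X/def2-TZVP, -7.0 kcal/mol at ωB97M-V/def2-TZVP; the shift is +3.1 kcal/mol. For this class (203 counted steps), the shift has its median at +2.9 kcal/mol; +2.5 kcal/mol to +3.4 kcal/mol holds eight of ten; among those counted, this step lies inside that span. On a further step of the class, its reaction energy at M06-2X/def2-TZVP plus 2.9 kcal/mol stands for the one at ωB97M-V/def2-TZVP, with a margin of 0.5 kcal/mol (how far the span above reaches from its median); it is the shift's spread that the margin measures: how near either level comes to the true value is another matter. Worked on this step, -10.1 kcal/mol plus 2.9 kcal/mol makes -7.2 kcal/mol; the value computed at ωB97M-V/def2-TZVP is -7.0 kcal/mol, a gap of 0.2 kcal/mol, inside the margin.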